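What happens to the atoms of this ring when it breaks apart, and what barrier does the step have?

Start with the drawing, `C[c:2]1[n:7][n:9](-c2ccccc2Cl)[c:8](=O)[o:3]1>>C[C:2]#[N+:7][N-:9]c1ccccc1Cl.O=[C:8]=[O:3]`, where a methyl group sits on C2 and a carbonyl oxygen sits on C8. N9 bears a phenyl ring, and the chlorine of that ring stands on the carbon next to the one bonded to N9.

As drawn, from left to right, this step is a loss of carbon dioxide from a 1,3,4-oxadiazol-2(3H)-one to a nitrile imine.

The reactant's ring has five atoms: O3 links C2 to C8 on one side, and N7 and N9 link them on the other. Two bonds break, C2-O3 and N9-C8, and the ring splits into two molecules. One is carbon dioxide, made up of C8, O3 and the carbonyl oxygen, and in it C8-O3 rises to a double bond. The other is the nitrile imine, a chain running from the methyl group through C2, N7 and N9 to the chlorophenyl ring. In this product C2-N7 is drawn as a triple bond, N7 carries a positive formal charge and N9 carries a negative one.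

The geometries are those optimised in the gas phase, and a solvent model enters by single-point energies on them; the barriers told here are electronic energies, all at B3LYP-D3(BJ)/def2-SVP; as its zero a barrier has the reactant at its lowest located minimum. The barrier of this step is 50.8 kcal/mol in the gas phase, 48.2 kcal/mol in a conductor-like polarizable continuum model of acetonitrile, a shift of -2.6 kcal/mol with the change of medium. Looking at all 111 counted steps of this class, the barrier shifts by a median of -4.0 kcal/mol, in eight of ten steps by -5.4 kcal/mol to -2.7 kcal/mol; this step belongs to those counted and lies above that span. Turning to a further step of this class, the class's rule gives that step's barrier in the conductor-like model of acetonitrile as the one in the gas phase less 4.0 kcal/mol, plus or minus 1.4 kcal/mol, the span's greatest distance from the median; the margin takes up the spread of the shift: how near a continuum model comes to a real solvent is another matter. Carried out on this step, the rule gives 50.8 kcal/mol less 4.0 kcal/mol, that is 46.8 kcal/mol; computed in the conductor-like model of acetonitrile, the barrier is 48.2 kcal/mol, and that leaves 1.4 kcal/mol, inside the margin; without the 4.0 kcal/mol of the rule the gap is 2.6 kcal/mol; the margin goes by the span's longer side, so a step past the end that lies nearer the median may still be inside it.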